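The forecaster thought first of a vinyl group changing its point of attachment. It reasoned that a carbon fragment would leave a saturated carbon for the carbonyl oxygen next door, with no bond to hydrogen involved.

What do the drawn structures say? The reactant is `C=[C:8](N)[CH:9](N)[C:6](C)=[O:2]` and the product is `C=[C:8](N)[O:2]/[C:6](C)=[CH:9]/N`. In the reactant C8 is bonded to C9, and C6 carries a double bond to O2. C8-C9 breaks. C8-O2 forms. C6-O2 drops to a single bond. C6-C9 rises to a double bond. The four reacting atoms C8, C9, C6 and O2 make up a ring of four atoms at the transition state.

How high did the forecaster think the barrier would be? The forecaster reasoned that a shift across four centres should be costly. It thought that the amino group on C9 could stabilise positive charge there as the bond to C8 loosens, and that C8 could carry charge of the opposite sign. It reasoned that the amino group on C8 would also help that carbon to reach the oxygen. The forecaster concluded that these effects should bring the barrier down from what an unassisted shift would need.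

What geometry did it picture? The forecaster expected the breaking and the forming bond to be stretched to much the same degree. It thought that the carbon-oxygen contact might be the slightly shorter of the two, since such a bond should be shorter by nature. The forecaster judged the exchange of ketone for enol ether to be close to thermoneutral, so it expected a central transition state.

What does the saddle point look like in the calculation? It shows C8-O2 at 1.98 Å and C8-C9 at 2.25 Å at the transition state. On what the next numbers mean: the bond orders are of Wiberg's kind, in the IAO basis and the charges are IAO charges, at B3LYP-D3(BJ)/def2-SVP on the data set's geometries. The calculation gives a C8-O2 bond order of 0.37 at the transition state and a C8-C9 bond order of 0.31. The other two sides of the ring show a C6-C9 bond order of 1.26 and a C6-O2 bond order of 1.47. On how far each has come: C8-O2 has made 37% of its change in bond order, and C8-C9 has made 68% of its change in bond order. Side by side, at the transition state, C8-C9 is further along than C8-O2. For the pair, the two forming and breaking bonds have made 52% of their change in bond order on average at the transition state.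

Where does the charge sit? The calculation puts 0.22 e on C8, -0.20 e on C9 and -0.42 e on O2. The forecaster's guess of positive charge on C9 and negative charge on C8 does not hold: the signs are the other way round.

How are the energies counted? Throughout, barriers are counted from the reactant as the data set optimised it on its own; unless something else is named they are given in electronic energy, in the gas phase, at B3LYP-D3/TZVP. Bond orders and charges are ours, at B3LYP-D3(BJ)/def2-SVP on the geometries of the RGD1 data set; the energies are that set's own, at B3LYP-D3/TZVP; the set assigned the saddle point to this reaction with a trained classifier, and it reports no path followed from it at a DFT level.

How high is the barrier? The calculation gives a barrier of 85.7 kcal/mol in electronic energy at B3LYP-D3/TZVP in the gas phase (above the reactant as the data set optimised it on its own). For the two sides it gives a reaction energy in electronic energy at B3LYP-D3/TZVP in the gas phase (between the molecules of the two sides, each as the data set optimised it on its own) that comes to 19.4 kcal/mol. At this level the calculation puts the step further uphill than the forecaster's guess of close to thermoneutral. For the way back it gives a 66.3 kcal/mol reverse barrier in electronic energy at B3LYP-D3/TZVP in the gas phase (above the product as the data set optimised it on its own).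

What became of the forecast, item by item? On the forming bond: the blind forecast of 2.00 Å for C8-O2 at the transition state is 0.02 Å longer than the calculated value and counts as a hit. On the breaking bond: the forecast of 2.15 Å for C8-C9 is 0.10 Å shorter than the calculated value and counts as a hit. On the position of the saddle point: the blind forecast that the transition state would be central holds: this is a central transition state. On the barrier: the blind forecast of 38.0 kcal/mol for the barrier in electronic energy at B3LYP-D3/TZVP in the gas phase (above the reactant as the data set optimised it on its own) lies 47.7 kcal/mol under the calculated value.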